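Question: for the rearrangement `[H]/[N:9]=[C:8](\C)C1[CH2:2][CH:3]1[NH2:1]>>[H]/[N:1]=[CH:3]/C1[C:8](C)([NH2:9])[CH2:2]1`, how high is the barrier when the same stationary points are evaluated at each of four levels of theory, and how does each number stand against that of the level at which the geometries were found?

Answer. At the saddle point the reacting atoms form a ring of six: N1, C3, C2, C8, N9 and H1. The changes are read off the drawn structures. In the reactant `[H]/[N:9]=[C:8](\C)C1[CH2:2][CH:3]1[NH2:1]` the amino nitrogen N1 sits on the ring carbon C3, and the imine carbon C8, which carries a methyl group and the imine nitrogen N9, hangs on the neighbouring ring carbon. C3-C2 breaks, which opens the three-membered ring of the reactant. C2-C8 forms, which closes a new three-membered ring around the former imine carbon. The hydrogen H1 changes its nitrogen: N1-H1 breaks and N9-H1 forms. C3-N1 rises to a double bond, and C8-N9 drops to a single bond. The product `[H]/[N:1]=[CH:3]/C1[C:8](C)([NH2:9])[CH2:2]1` is thus again an aminocyclopropane with an imine side chain, but amine and imine have exchanged their roles, and the methyl group now stands on a ring carbon.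

Two carbon-carbon bonds and two bonds from nitrogen to hydrogen are reorganised in this one step. How high is the saddle point above the reactant minimum? What do the other levels give for the same structures? What is the balance between the two minima? The convention comes before any energy: the level is B3LYP-D3(BJ)/def2-SVP in the gas phase and the energies are given in electronic energy, unless something else is named; a barrier is counted from the minimum at the reactant end of the path.

The barriers come one level after another. Keeping the structures of the saddle point and of the minima on both sides as B3LYP-D3(BJ)/def2-SVP gave them, the barrier in electronic energy above the minimum at the reactant end of the path in the gas phase is 44.9 kcal/mol at B3LYP-D3(BJ)/def2-SVP, 45.8 kcal/mol at B3LYP/def2-SVP, 54.1 kcal/mol at M06-2X/def2-TZVP and 53.5 kcal/mol at ωB97M-V/def2-TZVP.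

The reaction energies are the second quantity. The geometry's own level yields a reaction energy in electronic energy between the minima at the two ends of the path at B3LYP-D3(BJ)/def2-SVP in the gas phase that comes to 1.5 kcal/mol. With the dispersion term left out, the calculation has a reaction energy in electronic energy between the minima at the two ends of the path at B3LYP/def2-SVP//B3LYP-D3(BJ)/def2-SVP in the gas phase that comes to 1.9 kcal/mol. The next single points return a reaction energy in electronic energy between the minima at the two ends of the path at M06-2X/def2-TZVP//B3LYP-D3(BJ)/def2-SVP in the gas phase that comes to 1.8 kcal/mol. The fourth level supplies a reaction energy in electronic energy between the minima at the two ends of the path at ωB97M-V/def2-TZVP//B3LYP-D3(BJ)/def2-SVP in the gas phase that comes to 1.7 kcal/mol.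

Now the shifts of the barrier against the geometry's own level, in the same order. As for the dispersion correction, at B3LYP-D3(BJ)/def2-SVP, in electronic energy, the D3(BJ) dispersion term moves the barrier, counted from the minimum at the reactant end of the path, by 0.8 kcal/mol, which counts as about the same. For the third level, in electronic energy in the gas phase, the change from B3LYP-D3(BJ)/def2-SVP to M06-2X/def2-TZVP//B3LYP-D3(BJ)/def2-SVP raises the barrier, counted from the minimum at the reactant end of the path, by 9.2 kcal/mol. For the fourth, in electronic energy in the gas phase, the change from B3LYP-D3(BJ)/def2-SVP to ωB97M-V/def2-TZVP//B3LYP-D3(BJ)/def2-SVP raises the barrier, counted from the minimum at the reactant end of the path, by 8.6 kcal/mol.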